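In the reaction as drawn, `c12ccccc1C(C(O)=C(C[CH:1]=[O:5])C2=O)=O.[C@H]1(CCC[N:10]1[C:6]1=[CH:3]CCCC1)[C:2](=O)[OH:9]>>C1C/[N+:10](=[C:6]2/[C@H:3](CCCC2)[C@@H:1]([OH:5])CC2=C(C(=O)c3ccccc3C2=O)O)[C@@H](C1)[C:2]([O-:9])=O`, C1 of the substrate is the carbon of an aldehyde group: it bears O5 and a methylene group, and that methylene group joins it to a ring double bond whose other carbon carries a hydroxy group, with two ring carbonyl groups flanking that double bond. In the cyclohexanone proline enamine, C3 is a ring carbon that bears a hydrogen and is doubly bonded to C6; C6 carries N10, and the carbon next to N10 in the other ring bears the carboxylic acid group, with H9 on O9. The drawn product shows what changes: C1-C3 forms, O5-H9 forms and H9-O9 breaks. C6-C3 turns into a single bond, N10-C6 becomes a double bond and O5-C1 turns into a single bond. What happens here is an addition of a proline enamine to an aldehyde.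

How high is the barrier of this step? In which kind of energy is it quoted, and from which zero is it counted? Throughout, energies are gas-phase electronic energy, measured from the separated molecules, unless noted. A neural network potential named OrbMol v2 supplied both energies and geometries. On that footing this step has a barrier that comes to 6.3 kcal/mol in electronic energy above the isolated molecules. The path was traced from a single starting conformer.

The next question concerns the kind of energy. In the treatment of low modes after Grimme, the entropy of each vibration lies between that of a harmonic oscillator and that of a free rotor, the closer to the rotor the softer the vibration, while zero-point energy and enthalpy stay harmonic. The barrier from the separate molecules climbs by 16.6 kcal/mol once free energy (1 atm, 298 K, Grimme's treatment of low modes) is used instead of electronic energy. The step then has a barrier that comes to 22.9 kcal/mol in free energy above the separated molecules.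

And from where is the barrier counted when two partners meet? From the complex of the two partners the electronic barrier is 6.2 kcal/mol higher than from the separate molecules. With this second zero the step has a barrier that comes to 12.5 kcal/mol in electronic energy above the complex of both partners. Its free-energy counterpart is a barrier that comes to 14.4 kcal/mol in free energy above the complex of both partners.

In the product C1 and C3 are bonded, O5 bears the former H9, N10 carries a positive formal charge and O9 a negative one. The step has a reaction energy that comes to -5.4 kcal/mol in electronic energy from start to end of the path (a count that starts at the reactant complex). The potential mimics ωB97M-V/def2-TZVPD. To match DFT on steps of this kind, the energy of the saddle point was lowered by three tenths of a kcal/mol.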